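`FC(F)(F)[C:7]1=[C:4](C(F)(F)F)[C@:1]2(c3ccncc3)O[C@H:3]1[CH:6]=[CH:2]2>>FC(F)(F)[c:7]1[c:4](C(F)(F)F)[c:1](-c2ccncc2)o[cH:3]1.[CH:2]#[CH:6]`

`FC(F)[C@@:1]12O[C@@H:3]([CH:6]=[CH:2]1)[C:7](C(F)(F)F)=[C:4]2C(F)(F)F>>FC(F)[c:1]1o[cH:3][c:7](C(F)(F)F)[c:4]1C(F)(F)F.[CH:2]#[CH:6]`

Read from left to right, both reactions drawn here are of one class: each is a retro-Diels-Alder loss of an alkyne from a 7-oxanorbornadiene to a furan.

Common to both members: the bicyclic skeleton and all the atoms that react. The carbon ring runs C1, C4, C7, C3, C6, C2, and one oxygen bridges C1 and C3. C4 and C7 are joined by a double bond, and each carries a trifluoromethyl group. C2 and C6 are joined by the second double bond and carry one hydrogen each; C3 has one hydrogen too.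

Two bonds break, C1-C2 and C3-C6, and no atom picks up a bond to a new partner. The bridging oxygen stays on C1 and C3. C6-C2 goes from the drawn double bond to a triple bond, and those two carbons leave as the alkyne `C#C`, the same fragment in both reactions. In the ring that remains, made of the oxygen, C1, C4, C7 and C3, C1-C4 rises to a double bond, C7-C3 rises to a double bond, and C4-C7 drops to a single bond.

The one change is the group on C1. The 4-pyridyl member has a pyridine ring there, bonded through the carbon opposite its nitrogen. The difluoromethyl member has a carbon bearing two fluorines and one hydrogen. C1 is itself a reacting atom: it is one end of the breaking C1-C2 bond, and the varied group stays bonded to it.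

The furans are `FC(F)(F)c1coc(-c2ccncc2)c1C(F)(F)F` from the 4-pyridyl member and `FC(F)c1occ(C(F)(F)F)c1C(F)(F)F` from the difluoromethyl member.

One set of geometries, from the gas phase, serves both media; two barriers that lie 1.0 kcal/mol or less apart count as too close to call; the barriers are told in electronic energy, all of them at B3LYP-D3(BJ)/def2-SVP; either member's barrier starts from the reactant at its lowest located minimum.

In the gas phase the barrier is 34.0 kcal/mol for the 4-pyridyl member and 37.0 kcal/mol for the difluoromethyl member; the 4-pyridyl member's is the lower by 3.0 kcal/mol.

The 4-pyridyl member's barrier stands at 34.0 kcal/mol and the difluoromethyl member's at 36.9 kcal/mol in a conductor-like polarizable continuum model of toluene; the 4-pyridyl member's is the lower by 2.9 kcal/mol.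

Between the gas phase and the conductor-like model of toluene the two barriers move by 0.0 kcal/mol (the 4-pyridyl member) and -0.1 kcal/mol (the difluoromethyl member); the gap between the two, counted as the difluoromethyl member's barrier less the 4-pyridyl member's, changes from +3.0 kcal/mol to +2.9 kcal/mol, by 0.1 kcal/mol.

Across 202 counted pairs of 157 reactions in this class, 0.1 kcal/mol is the median size of a barrier's move and 0.1 kcal/mol that of a gap's; eight of ten gaps move by 0.2 kcal/mol or less; of the 95 pairs whose gap is called in the gas phase, the order is kept in the conductor-like model of toluene by 93, turned round by none and too close to call for 2; this pair is one of those counted.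

When a further pair of the class is taken up, the gap in the conductor-like model of toluene is usually found within 0.2 kcal/mol of the gap in the gas phase; a barrier by itself moves by 0.1 kcal/mol in the median, no further than a gap (0.1 kcal/mol); how true the continuum model is lies outside these numbers.

The gap of this pair moves by 0.1 kcal/mol, which lies within the 0.2 kcal/mol of eight in ten; the 4-pyridyl member has the lower barrier in the gas phase and in the conductor-like model of toluene alike: the order holds.

How often such an estimate holds was counted on some computed cases of the class; for further cases it may hold less often.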